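The groups on the reacting atoms can be read off the drawing: `COc1ccc([C@@H:2]([CH:7]=[CH2:8])[O:1][C:6]#[N:9])cc1>>COc1ccc(/[CH:2]=[CH:7]\[CH2:8][N:9]=[C:6]=[O:1])cc1`.

The step drawn here, read from left to right, is a [3,3]-sigmatropic rearrangement of an allylic cyanate or thiocyanate to an isocyanate or isothiocyanate.

What is the reactant? C2 is a stereocentre bearing one hydrogen, a phenyl ring with a methoxy group para to C2, the oxygen O1 and a vinyl group made up of C7 and the methylene end C8. O1 is singly bonded to C6, and C6 is triply bonded to N9.

What is the product? C2 and C7 share a double bond, with the aryl ring on C2 and the methylene carbon C8 on C7, cis to each other as drawn. C8 carries N9, and N9, C6 and O1 make up the isocyanate group.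

Which bonds change? N9-C8 forms and O1-C2 breaks. C6-O1 rises to a double bond, C2-C7 rises to a double bond, and C7-C8 drops to a single bond. N9-C6 is triple in the reactant and double in the product. At the saddle point the reacting atoms form a ring of six atoms.

Every barrier here is an electronic energy at B3LYP-D3(BJ)/def2-SVP; the geometries are those optimised in the gas phase, and a solvent model enters by single-point energies on them; as its zero a barrier has the reactant at its lowest located minimum.

From a conductor-like polarizable continuum model of acetonitrile to the SMD (solvation model based on density) continuum model of acetonitrile this step's barrier goes from 8.1 kcal/mol to 7.5 kcal/mol: a change of -0.6 kcal/mol.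

Looking at all 384 counted steps of this class, the shift of the barrier has -0.7 kcal/mol as its median and -1.3 kcal/mol to -0.3 kcal/mol as the span of eight in ten; this step, itself counted, lies within that span.

As for a further step of this class, the estimate of the barrier in the SMD model of acetonitrile is the value in the conductor-like model of acetonitrile less 0.7 kcal/mol; that estimate has a margin of 0.6 kcal/mol (so far does the span reach from its median); the margin takes up the spread of the shift: how near a continuum model comes to a real solvent is another matter; the margin of this class is larger than half of its median shift (0.6 kcal/mol against 0.7 kcal/mol): in eight of ten counted steps the barrier shifts the same way, by -1.3 kcal/mol at one end and -0.3 kcal/mol at the other.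

Taking this step as the case, 8.1 kcal/mol less 0.7 kcal/mol is 7.4 kcal/mol, and the calculation in the SMD model of acetonitrile has 7.5 kcal/mol, so that 0.1 kcal/mol lies between the two, inside the margin; with nothing taken off the gap would be 0.6 kcal/mol.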